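In `CC(C)/[CH:9]=[S+:5]/[O-:4].CCO[C:8](C)=[CH2:3]>>CCO[C@@:8]1(C)[O:4][S:5][C@@H:9](C(C)C)[CH2:3]1`, C9 carries an isopropyl group and one hydrogen and is double-bonded to S5, which bears the formal positive charge and is joined to O4, the site of the formal negative charge. C8 carries a methyl group and an ethoxy group and is double-bonded to C3, a terminal methylene carbon. As drawn, from left to right, this step is a 1,3-dipolar cycloaddition of a sulfine (a thiocarbonyl oxide) to an alkene. Two bonds form, C9-C3 and O4-C8, and a ring of five atoms closes. C9-S5 drops to a single bond, and C3-C8 drops to a single bond. The product is `CCO[C@]1(C)C[C@H](C(C)C)SO1`.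

The forecaster reasoned that the ethoxy oxygen would push electron density toward C3. It reasoned that the ether oxygen would strongly activate the alkene. The forecaster assumed that the dipole would be stabilized only weakly. The forecaster concluded that the barrier should stay below that of an unactivated case. For the reaction energy, the forecaster reasoned that two pi bonds would be traded for two sigma bonds. The forecaster argued that the new bond at C8 would gain from acetal-type stabilization. The weak sulfur-oxygen single bond of the ring should temper that gain. It expected a clearly downhill step.

Barriers are counted from the separated molecules; unless something else is named they are given in electronic energy, in the gas phase, at ωB97M-V/def2-TZVP//B3LYP-D3(BJ)/def2-SVP. The climb to the saddle point comes out as a barrier of 15.0 kcal/mol in electronic energy above the separated molecules at ωB97M-V/def2-TZVP//B3LYP-D3(BJ)/def2-SVP in the gas phase. The blind forecast of 13.0 kcal/mol for the barrier in electronic energy above the separated molecules at ωB97M-V/def2-TZVP//B3LYP-D3(BJ)/def2-SVP in the gas phase was 2.0 kcal/mol too low, which counts as a hit.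

Next comes a barrier of 16.4 kcal/mol in electronic energy with zero-point energy above the separated molecules at ωB97M-V/def2-TZVP//B3LYP-D3(BJ)/def2-SVP in the gas phase. The enthalpy of activation is the enthalpy of the transition state minus that of the separated molecules, which puts thermal energy on top of the zero-point term. On that scale the step shows a barrier of 15.9 kcal/mol in enthalpy above the separated molecules at ωB97M-V/def2-TZVP//B3LYP-D3(BJ)/def2-SVP in the gas phase. Free energy brings a barrier of 29.5 kcal/mol in free energy (harmonic, 1 atm) above the separated molecules at ωB97M-V/def2-TZVP//B3LYP-D3(BJ)/def2-SVP in the gas phase. The low-mode treatment gives a barrier of 30.3 kcal/mol in free energy (low modes after Grimme, 1 atm) above the separated molecules at ωB97M-V/def2-TZVP//B3LYP-D3(BJ)/def2-SVP in the gas phase. A change of standard state gives a barrier of 27.6 kcal/mol in free energy (harmonic, 1 M) above the separated molecules at ωB97M-V/def2-TZVP//B3LYP-D3(BJ)/def2-SVP in the gas phase. With both choices made, the step stands at a barrier of 28.4 kcal/mol in free energy (low modes after Grimme, 1 M) above the separated molecules at ωB97M-V/def2-TZVP//B3LYP-D3(BJ)/def2-SVP in the gas phase.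

The same geometries can be taken to other levels. The barrier in electronic energy above the separated molecules in the gas phase, always with the saddle point and the minima on both sides as optimised at B3LYP-D3(BJ)/def2-SVP, comes to 3.1 kcal/mol at B3LYP-D3(BJ)/def2-SVP, 3.8 kcal/mol at B3LYP-D3(BJ)/6-31G(d), 17.0 kcal/mol at ωB97X-D/def2-TZVP and 15.0 kcal/mol at ωB97M-V/def2-TZVP. Two shifts measure this against the geometry's own level. Going from B3LYP-D3(BJ)/def2-SVP to B3LYP-D3(BJ)/6-31G(d)//B3LYP-D3(BJ)/def2-SVP, in electronic energy in the gas phase, moves the barrier, counted from the separated molecules, by 0.8 kcal/mol, which counts as about the same. Likewise, going from B3LYP-D3(BJ)/def2-SVP to ωB97X-D/def2-TZVP//B3LYP-D3(BJ)/def2-SVP, in electronic energy in the gas phase, raises the barrier, counted from the separated molecules, by 14.0 kcal/mol.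

Of the solvent models, the acetonitrile pair comes first: going from the gas phase to a conductor-like polarizable continuum model of acetonitrile at B3LYP-D3(BJ)/def2-SVP, in electronic energy, raises the barrier, counted from the separated molecules, by 1.3 kcal/mol, and going from the gas phase to the SMD (solvation model based on density) continuum model of acetonitrile at B3LYP-D3(BJ)/def2-SVP, in electronic energy, raises the barrier, counted from the separated molecules, by 1.5 kcal/mol. With toluene, going from the gas phase to a conductor-like polarizable continuum model of toluene at B3LYP-D3(BJ)/def2-SVP, in electronic energy, moves the barrier, counted from the separated molecules, by 0.8 kcal/mol, which counts as about the same, and going from the gas phase to the SMD (solvation model based on density) continuum model of toluene at B3LYP-D3(BJ)/def2-SVP, in electronic energy, raises the barrier, counted from the separated molecules, by 1.3 kcal/mol.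

The step ends on a reaction energy in electronic energy between the minima at the two ends of the path at ωB97M-V/def2-TZVP//B3LYP-D3(BJ)/def2-SVP in the gas phase that comes to -36.1 kcal/mol. The geometry's own level gives a reaction energy in electronic energy between the minima at the two ends of the path at B3LYP-D3(BJ)/def2-SVP in the gas phase that comes to -40.7 kcal/mol. The separate molecules show a reaction energy in electronic energy between the separate, relaxed molecules of the two sides at ωB97M-V/def2-TZVP//B3LYP-D3(BJ)/def2-SVP in the gas phase that comes to -39.3 kcal/mol. The blind forecast of -30.0 kcal/mol for the reaction energy in electronic energy between the separate, relaxed molecules of the two sides at ωB97M-V/def2-TZVP//B3LYP-D3(BJ)/def2-SVP in the gas phase was 9.3 kcal/mol too high.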